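How high is the barrier when this amide alcohol gives off a molecule of hydrogen, and how far does that barrier depend on the kind of calculation?

Start with the groups on the drawing, `CNC(=O)[CH2:8][OH:3]>>CNC(=O)[CH:8]=[O:3].[H][H]`: the reacting carbon C8 carries the hydroxyl oxygen O3 and stands directly next to the amide carbonyl carbon.

In this step, as in every member of its class, a hydrogen-hydrogen bond forms, a carbon-hydrogen bond breaks, a hydrogen-oxygen bond breaks and a carbon-oxygen single bond becomes a double bond; the members are steps that start from one molecule, all from two public data sets and recomputed here.

The class takes in which changing bonds share an atom and leaves out all else in a structure; in size the members go up to 9 non-hydrogen atoms.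

The reactant is a secondary amide whose nitrogen bears a methyl group and one hydrogen. Its carbonyl carbon is joined to C8, a methylene carbon holding H8 and a second hydrogen that carries no label. O3 holds H3, the hydroxyl hydrogen. The two hydrogens that leave therefore sit on neighbouring atoms. Two bonds break, C8-H8 and O3-H3, and one forms, H3-H8, between those two hydrogens. C8-O3 rises to a double bond. At the saddle point, C8, O3, H3 and H8 form a ring of four atoms. New in the organic product is an aldehyde group attached directly to the amide carbonyl carbon: C8 now bears one hydrogen, and O3 bears none. The second product is the hydrogen molecule made from H3 and H8.

Both barriers are electronic energies in the gas phase, counted from the minimum at the reactant end of the path, on geometries from B3LYP-D3(BJ)/def2-SVP.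

The barrier of this step: 93.2 kcal/mol at M06-2X/def2-TZVP; 91.7 kcal/mol at ωB97M-V/def2-TZVP; the move, -1.5 kcal/mol.

Eight of ten of the 106 steps of its class computed alike show a move between -2.7 kcal/mol and -1.4 kcal/mol, with a median of -1.8 kcal/mol: this step lies inside that span.

What carries over to a next step computed alike is the barrier at M06-2X/def2-TZVP plus the class's median, with an allowance of 0.9 kcal/mol, as an estimate of the barrier at ωB97M-V/def2-TZVP: eight of ten or more of the counted steps lay inside.

Taken as it is, this step's barrier at M06-2X/def2-TZVP misses the one at ωB97M-V/def2-TZVP by 1.5 kcal/mol; once the median is added the distance is 0.3 kcal/mol (the sum: 91.4 kcal/mol): within the allowance.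

This step is itself among the 106 steps counted.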